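I start with the drawing: `Br[C:8]([CH:7]=[CH2:2])=[CH2:4].C/[N:3]=[CH:9]/C1OCCO1>>C[N:3]1[CH2:4][C:8](Br)=[CH:7][CH2:2][C@H:9]1C1OCCO1`. Bromine sits on C8. C8 carries the methylene end C4, and through C7 it reaches the other methylene end, C2. In the second molecule, N3 bears a methyl group and C9 bears a five-membered ring with two oxygens.

Now the bonds. C4 meets N3, and C2 meets C9. Two bonds form: C2-C9 and C4-N3. C9-N3 drops to a single bond. C2-C7 drops to a single bond, and so does C8-C4. C7-C8 rises to a double bond. The step drawn here, read from left to right, is a hetero-Diels-Alder reaction of a diene with a heterodienophile. The product is a six-membered ring holding N3, with bromine still on C8.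

I fix the geometry next. The saddle point and the minima on both sides were optimised at B3LYP-D3(BJ)/def2-SVP. At the saddle point the reacting atoms form a ring of six atoms, and the shape is exo. Every other level is a single point on those geometries. What barrier does the geometry's own level give? What does each other level give, and how far is each from that number?

I need a setting for the energies. The setting, unless another is named: electronic energy, B3LYP-D3(BJ)/def2-SVP, the gas phase, with a barrier measured from the separated molecules. The calculation gives a barrier of 12.1 kcal/mol at B3LYP-D3(BJ)/def2-SVP in the gas phase, in electronic energy, above the separated molecules. For the whole step I note a -38.9 kcal/mol reaction energy at B3LYP-D3(BJ)/def2-SVP in the gas phase, in electronic energy, between the separate, relaxed molecules of the two sides.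

On to B3LYP/6-31G(d). I get a barrier of 24.6 kcal/mol at B3LYP/6-31G(d)//B3LYP-D3(BJ)/def2-SVP in the gas phase, in electronic energy, above the separated molecules. The whole step comes to a -27.9 kcal/mol reaction energy at B3LYP/6-31G(d)//B3LYP-D3(BJ)/def2-SVP in the gas phase, in electronic energy, between the separate, relaxed molecules of the two sides. From B3LYP-D3(BJ)/def2-SVP to B3LYP/6-31G(d)//B3LYP-D3(BJ)/def2-SVP the barrier, counted from the separated molecules, rises by 12.5 kcal/mol; both barriers are in electronic energy in the gas phase.

Same basis set, another functional: M06-2X/6-31G(d). Here I have a barrier of 14.0 kcal/mol at M06-2X/6-31G(d)//B3LYP-D3(BJ)/def2-SVP in the gas phase, in electronic energy, above the separated molecules. The step as a whole has a -43.8 kcal/mol reaction energy at M06-2X/6-31G(d)//B3LYP-D3(BJ)/def2-SVP in the gas phase, in electronic energy, between the separate, relaxed molecules of the two sides. From B3LYP-D3(BJ)/def2-SVP to M06-2X/6-31G(d)//B3LYP-D3(BJ)/def2-SVP the barrier, counted from the separated molecules, rises by 1.9 kcal/mol; both barriers are in electronic energy in the gas phase.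

Now another basis set, with PBE0-D3(BJ)/def2-TZVP. I write down a barrier of 15.8 kcal/mol at PBE0-D3(BJ)/def2-TZVP//B3LYP-D3(BJ)/def2-SVP in the gas phase, in electronic energy, above the separated molecules. For the whole step I write a -40.1 kcal/mol reaction energy at PBE0-D3(BJ)/def2-TZVP//B3LYP-D3(BJ)/def2-SVP in the gas phase, in electronic energy, between the separate, relaxed molecules of the two sides. From B3LYP-D3(BJ)/def2-SVP to PBE0-D3(BJ)/def2-TZVP//B3LYP-D3(BJ)/def2-SVP the barrier, counted from the separated molecules, rises by 3.7 kcal/mol; both barriers are in electronic energy in the gas phase.

One level remains: ωB97X-D/def2-TZVP. It has a barrier of 21.7 kcal/mol at ωB97X-D/def2-TZVP//B3LYP-D3(BJ)/def2-SVP in the gas phase, in electronic energy, above the separated molecules. The step comes out with a -37.0 kcal/mol reaction energy at ωB97X-D/def2-TZVP//B3LYP-D3(BJ)/def2-SVP in the gas phase, in electronic energy, between the separate, relaxed molecules of the two sides. From B3LYP-D3(BJ)/def2-SVP to ωB97X-D/def2-TZVP//B3LYP-D3(BJ)/def2-SVP the barrier, counted from the separated molecules, rises by 9.6 kcal/mol; both barriers are in electronic energy in the gas phase.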